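`O=[C:6]=[CH:8]F.CC(C)[CH:9]=[C:1]=O`

Two bonds have to be made, C8-C1 and C6-C9, and two double bonds have to become single bonds, C8-C6 and C9-C1; the labels in `O=[C:6]=[CH:8]F.CC(C)[CH:9]=[C:1]=O>>CC(C)[C@H:9]1[C:6](=O)[C@@H:8](F)[C:1]1=O` show where each of them lies. As drawn, from left to right, this step is a [2+2] cycloaddition of two ketenes to a cyclobutane-1,3-dione. On the left stand the two ketenes. In the fluoroketene `O=[C:6]=[CH:8]F`, C6 is the central ketene carbon, double-bonded both to its oxygen and to C8, and C8 carries one fluorine and one hydrogen. The isopropylketene `CC(C)[CH:9]=[C:1]=O` is built alike: C1 is the central ketene carbon, double-bonded both to its oxygen and to C9, and C9 carries one isopropyl group and one hydrogen. The isopropyl group is attached through its branching carbon, which bears two methyl groups and one hydrogen.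

Now the pairing of the atoms. C8-C1 forms between the fluorine-bearing carbon of one ketene and the central carbon of the other. C6-C9 forms between the central carbon of the fluoroketene and the isopropyl-bearing carbon. Each new bond therefore joins an end carbon of one molecule to the central carbon of its partner. C8-C6 drops to a single bond. C9-C1 drops to a single bond.

The product `CC(C)[C@H:9]1[C:6](=O)[C@@H:8](F)[C:1]1=O` is a four-membered ring of carbon atoms with a ketone group at each of two opposite corners, and it contains every atom of both ketenes. Walking round the ring from C9, one passes C6, C8 and C1, and then arrives back at C9. C6 and C1 keep their oxygens, and the carbon-oxygen double bonds are drawn as double bonds on both sides of the arrow. Neither of these two carbons carries any other group. The fluorine stands on C8 and the isopropyl group on C9, at the other two opposite corners, so each ketone carbon has the fluorine-bearing carbon on one side and the isopropyl-bearing carbon on the other. C8 and C9 each keep their hydrogen, and each is drawn with a defined configuration in the product. The carbon-fluorine bond and the bond to the isopropyl group are drawn unchanged from left to right.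

A bond's progress is the share made of its change in Wiberg bond order from end to end of the path; the energies, electronic, in the gas phase, at B3LYP-D3(BJ)/def2-SVP, count from the complex of the two partners. 4.7 kcal/mol is the barrier, -34.3 kcal/mol the reaction energy. The saddle point in numbers: C8-C1 2.88 Å (bond order 0.06) and C6-C9 1.92 Å (bond order 0.45). The 68 steps of its class, computed alike, have a median of 39% for how far the two forming bonds have come at the saddle point, and eight of ten lie between 29% and 47%; here it is 27% on the mean: this step lies under the lower end of that span. Cut in two at their median reaction energy, -27.8 kcal/mol, these steps part so: the more downhill half has its saddle points at a median of 33%, the other half at 43%: in this class the bonds have come less far at the saddle points of the more downhill steps; this step is of the more downhill half. Three classes, computed alike and ordered by their median reaction energies, each with that median and, behind it, the median of how far the bonds have come at its saddle points: an allylboration of an aldehyde, 67 steps: -36.4 kcal/mol, 38%; this step's class, 68 steps: -27.8 kcal/mol, 39%; an ester pyrolysis (syn elimination of an acid from a carboxylic or carbonic ester), 54 steps: +9.6 kcal/mol, 53%. Over the steps of this step's class the bond in C8-C1's place is the further along at the saddle point in 99 of every 100, the one in C6-C9's place in 1; in 0 the two are level or no call can be made; in this step C6-C9 is the further along. Within 10 points of the median of this step's class: there lie eight of ten or more of its steps, and so much a next step of the class has to allow for; less far the more downhill that next step is.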